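Look at the two joined carbons of `N[C:9](O)([OH:3])[C:7](O)(O)[NH:1]O>>N[C@@:9](O)([NH:1]O)[C:7](O)(O)[OH:3]`, C9 and C7: each bears three groups bound through nitrogen or oxygen. A class here gathers steps in which the same bonds change; in this step a carbon-nitrogen bond forms, a carbon-oxygen bond forms, a carbon-nitrogen bond breaks and a carbon-oxygen bond breaks; its fellow members are steps that start from one molecule, from two public data sets, recomputed here. Membership goes by the changing bonds and by which of them share an atom, not by what else the molecule bears; the largest member has 10 non-hydrogen atoms.

What does the reactant carry, atom by atom? C9 bears an amino group and two hydroxyl groups, and the oxygen of one of these hydroxyl groups is O3. C7 bears two hydroxyl groups and N1, and N1 carries one hydrogen and a hydroxyl group of its own. You are looking at one neutral open-chain molecule, with no ring and no formal charge anywhere. Which bonds change? C9-O3 breaks and C7-N1 breaks; C9-N1 forms and C7-O3 forms. What is new in the product? C7 carries three hydroxyl groups, O3 among them, and C9 carries N1 with its hydrogen and hydroxyl group, beside the amino group and one hydroxyl group. C9 now bears four different groups, and the product is drawn with a defined configuration at that centre. How many atoms make up the ring at the saddle point? Four: the reacting atoms C7, N1, C9 and O3 form it there.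

On geometries from B3LYP-D3(BJ)/def2-SVP throughout: electronic energies in the gas phase, with barriers from the minimum at the reactant end of the path. This step's barrier reads 95.1 kcal/mol at M06-2X/def2-TZVP and 91.5 kcal/mol at ωB97M-V/def2-TZVP, a move by -3.6 kcal/mol. Eight of ten of the 107 steps of its class computed alike show a move between -3.6 kcal/mol and -0.8 kcal/mol, with a median of -2.1 kcal/mol: this step lies at the lower edge of that span. Take the barrier at M06-2X/def2-TZVP of a next step computed alike and add the median of its class; the barrier at ωB97M-V/def2-TZVP should lie within 1.5 kcal/mol of that: in the class itself that held for eight of ten or more of the steps. 3.6 kcal/mol is this step's miss with nothing added, 1.5 kcal/mol its miss with the median added (95.1 kcal/mol gives 93.0 kcal/mol, against 91.5 kcal/mol at ωB97M-V/def2-TZVP); the second is within the allowance. This step belongs to the 107 steps counted.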